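`[N-:1]=[N+:3]=[O:7].COC(OC)[C:4](C)=[CH2:8]>>COC(OC)[C@:4]1(C)[O:7][N:3]=[N:1][CH2:8]1`

`[N-:1]=[N+:3]=[O:7].C[C:4](C1CCCC1)=[CH2:8]>>C[C@:4]1(C2CCCC2)[O:7][N:3]=[N:1][CH2:8]1`

The two reactions shown share their class: either one, taken from left to right as drawn, is a 1,3-dipolar cycloaddition of nitrous oxide to an alkene.

One group is changed between the two structures: where the dimethoxymethyl member has a dimethoxymethyl group on C4, the cyclopentyl member has a cyclopentyl group. On the left-hand side of each reaction stand two separate molecules: nitrous oxide, the chain N1, N3, O7 with a formal negative charge on N1 and a formal positive charge on N3, and an alkene whose double bond joins the methylene carbon C8 to C4, which also bears a methyl group. On the right-hand side of each stands one molecule, a five-membered ring running C4, O7, N3, N1, C8 and back to C4, uncharged as drawn. In both reactions the right-hand side has two bonds that the left-hand side has not: O7-C4 forms and N1-C8 forms. No pair of atoms bonded on the left-hand side is left unbonded on the right-hand side; C4-C8 drops to a single bond, and O7-N3 drops to a single bond. The changed group stands directly on C4 on each side: on the left-hand side on an alkene carbon, on the right-hand side on a ring carbon bonded to O7 and C8.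

A difference of 1.0 kcal/mol or less is too close to call; above that, the lower reaction energy is the more negative or less positive one; structures are not part of the comparison: reactants and products are those optimised at B3LYP-D3(BJ)/def2-SVP for both levels; one definition serves both members: right-hand side less left-hand side, taken between the separate, relaxed molecules of the two sides; the reaction energies compared are electronic ones, for the gas phase.

At B3LYP/def2-SVP, -7.1 kcal/mol is computed as the reaction energy of the dimethoxymethyl member, -5.6 kcal/mol as that of the cyclopentyl member; the two differ by 1.5 kcal/mol, with the dimethoxymethyl member the lower.

The dimethoxymethyl member's reaction energy at B3LYP-D3(BJ)/def2-SVP amounts to -11.5 kcal/mol, the cyclopentyl member's to -10.7 kcal/mol; the two differ by 0.8 kcal/mol: too close to call.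

On paper, the cyclopentyl member's reaction forwards and the dimethoxymethyl member's backwards add up to an exchange, whose energy is the cyclopentyl member's reaction energy less the dimethoxymethyl member's.

On going from B3LYP/def2-SVP to B3LYP-D3(BJ)/def2-SVP the reaction energy of the dimethoxymethyl member shifts by -4.4 kcal/mol, the one of the cyclopentyl member by -5.1 kcal/mol: the difference goes from +1.5 kcal/mol to +0.8 kcal/mol, a change of 0.7 kcal/mol.

For this class the count runs over 107 pairs, which draw on 124 reactions: one reaction energy shifts by 5.0 kcal/mol and a pair's difference by 0.5 kcal/mol (median sizes); in eight pairs out of ten the difference changes by 0.8 kcal/mol at most; a lower member is named at B3LYP/def2-SVP in 79 pairs; at B3LYP-D3(BJ)/def2-SVP that member stays lower in 71, gives way in none, and the call is too close in 8; this pair was itself counted.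

For a pair of the class that was not counted, carry the difference at B3LYP/def2-SVP over unchanged; eight times out of ten the difference at B3LYP-D3(BJ)/def2-SVP lies within 0.8 kcal/mol of that; the ranking is kept in 71 of 79 ranked pairs; one reaction energy alone shifts by 5.0 kcal/mol in the median, at least double the 0.5 kcal/mol of a difference; the counts compare one setting with the other and give no verdict on either level.

In this pair the difference changes by 0.7 kcal/mol, within the rule's 0.8 kcal/mol; the ranking that can be given at B3LYP/def2-SVP, with the dimethoxymethyl member lower, is too close to call at B3LYP-D3(BJ)/def2-SVP.

How often such an estimate holds was counted on some computed cases of the class; for further cases it may hold less often.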